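The exam question asks which bonds change in the step `C[C:3](Cl)=[C:1]=O.FC(F)(F)C=[C:5]=[O:2]>>C[C@:3]1(Cl)[C:1](=O)[O:2]/[C:5]1=C/C(F)(F)F` and how high its barrier stands.

The answer starts at the groups on the reacting atoms. C3 carries a methyl group and a chlorine atom and is doubly bonded to C1, the central carbon of the chlorinated ketene; C1 also holds a doubly bonded oxygen. C5 is the central carbon of the other ketene. It is doubly bonded to O2 and to a carbon that bears one hydrogen and the trifluoromethyl group. The trifluoromethyl group therefore stands one carbon away from C5, while the methyl group and the chlorine stand directly on C3. All formal charges are zero on both sides of the arrow.

The drawn product is `C[C@:3]1(Cl)[C:1](=O)[O:2]/[C:5]1=C/C(F)(F)F`. Reading it atom by atom, C3 is now bonded to C5, and C1 is now bonded to O2. The product holds a four-membered ring of three carbons and one oxygen. Going round that ring from C3 one meets C1, O2 and C5, and from C5 the ring returns to C3. Two bonds form, then, and both are ring bonds: C3-C5 and C1-O2. C3-C1 stays in the ring and drops to a single bond; C5-O2 also drops to a single bond. The oxygen on C1 stays doubly bonded, now as a carbonyl group outside the ring. C5 stays doubly bonded to the carbon bearing the trifluoromethyl group, and that double bond also lies outside the ring. As drawn, this unlabelled carbon takes part in no bond that changes. C3 ends with four single bonds, to the methyl group, the chlorine, C1 and C5, and it is drawn as a stereocentre.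

Energies are electronic, at B3LYP-D3(BJ)/def2-SVP; the barrier is counted from the complex of the two partners; each number in a solvent rests on single points at the gas-phase geometries and is set against the gas phase; 0.5 kcal/mol or less counts as about the same. The calculation gives the step a barrier of 20.7 kcal/mol in the gas phase. With the conductor-like model, acetonitrile lowers the barrier by 2.5 kcal/mol; toluene lowers it by 1.3 kcal/mol. With SMD, acetonitrile lowers the barrier by 2.1 kcal/mol; toluene lowers it by 0.9 kcal/mol. For each solvent the two continuum models, the conductor-like one and SMD, give barriers within 0.5 kcal/mol of each other. Charges are IAO charges. The labelled atoms as drawn are C3, the carbon with the methyl group and the chlorine, C1 and C5, the two central ketene carbons, and O2, the oxygen of the trifluoromethyl ketene; at them C3-C5 and C1-O2 form, while C3-C1 and C5-O2 each drop to a single bond. At the transition state the labelled atoms bear 0.13 e more charge, signs aside, than at the reactant end of the path. In every 100 steps computed alike whose labelled atoms bear over 0.10 e more charge, signs aside, at the transition state, acetonitrile in the conductor-like model lowers the barrier in 64, raises it in 15 and leaves it about the same in 21: this step belongs to the 64 with the lower barrier; in SMD acetonitrile lowers this step's barrier.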